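The bonds to be made and broken can be read from the labelled reaction `C[C:2]#[N+:6][CH-:9]/[C:3](C)=[N:8]/c1cccc(F)c1>>C[c:2]1[n:6][cH:9][c:3](C)[n:8]1-c1cccc(F)c1`. As drawn, from left to right, this step is a ring closure of a C-imidoyl nitrile ylide to an imidazole. The reactant is an open chain whose five reacting atoms run in the order C2, N6, C9, C3, N8. One bond has to be made, C2-N8, and no bond breaks; three further bonds change their order. C2 is the carbon of the nitrilium end: it bears a methyl group and is joined to N6 by a triple bond. N6 carries the formal positive charge and has two neighbours, C2 and C9. C9 carries the formal negative charge and bears one hydrogen, so the two formal charges stand on adjacent atoms. A single bond joins C9 to C3, which bears the second methyl group and is joined to N8 by a double bond. N8 is the imine nitrogen, and its other substituent is a phenyl ring with fluorine in the meta position. C2 and N8 are the two ends of the chain, and in the reactant they share no bond.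

The new bond C2-N8 joins these two ends. C2-N6 drops to a double bond. C3-N8 drops to a single bond. C9-C3 rises to a double bond. The product is a five-membered ring closed by C2-N8 and free of formal charges, with N8 now bonded to C2, C3 and the fluorophenyl ring. No group passes from one atom to another: each methyl group, the hydrogen on C9 and the fluorophenyl ring stay where they are drawn in the reactant. None of the bonds of the phenyl ring changes.

Both barriers count from the reactant at its lowest located minimum, at B3LYP-D3(BJ)/def2-SVP, with geometries and harmonic frequencies of that level, as an ideal gas at 298.15 K and 1 atm; in this class one molecule passes through the saddle point. Added here are the changes in zero-point energy and thermal enthalpy and the entropy term, which is minus the temperature times the change in entropy. 1.5 kcal/mol in electronic energy, 2.3 kcal/mol in free energy: a correction of +0.8 kcal/mol. The entropy term alone comes to +1.6 kcal/mol: a single molecule keeps its translation and nearly all its rotation on the way to the saddle point. Four in five of 43 counted reactions of the class show a correction from +0.2 kcal/mol to +1.1 kcal/mol, median +0.7 kcal/mol; here it lies inside that range. A margin of 0.5 kcal/mol around the electronic barrier plus 0.7 kcal/mol took in at least four in five of these reactions: keep it for a further reaction. Here: 1.5 kcal/mol plus 0.7 kcal/mol makes 2.2 kcal/mol, against 2.3 kcal/mol computed: 0.1 kcal/mol apart, inside the margin.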